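`CC(C)[C:6]1=[C:5](Cl)[C:4](=[O:10])[C:1](=[O:2])[O:9]1>>CC(C)[C:6]([C:5](Cl)=[C:4]=[O:10])=[O:9].[C-:1]#[O+:2]`

`FC(F)[C:6]1=[C:5](Cl)[C:4](=[O:10])[C:1](=[O:2])[O:9]1>>[O+:2]#[C-:1].FC(F)[C:6](=[O:9])[C:5](Cl)=[C:4]=[O:10]`

One class holds both reactions shown: taken from left to right as drawn, either one is a loss of carbon monoxide from a furan-2,3-dione to an alpha-oxoketene.

One group separates the two structures: the isopropyl member has an isopropyl group on C6 where the difluoromethyl member has a difluoromethyl group. On the left-hand side of each reaction stands a single molecule, a five-membered ring of C1, C4, C5, C6 and O9, with O2 doubly bonded to C1 and O10 doubly bonded to C4. On the right-hand side stand two molecules: carbon monoxide, made of C1 and O2, and the open-chain alpha-oxoketene, which holds C4, C5, C6, O9 and O10. Two bonds are gone, O9-C1 and C1-C4, and the ring is gone with them. No bond joins two atoms that were unbonded on the left-hand side. O9-C6 and C4-C5, single on the left-hand side, are double on the right-hand side; C1-O2, double on the left-hand side, is triple on the right-hand side; C5-C6, double on the left-hand side, is single on the right-hand side. The changed group is bonded to C6 on each side. C6 is itself an atom whose bonds change, a ring carbon on the left-hand side and a carbonyl carbon on the right-hand side, and it stands next to O9, one end of the broken O9-C1.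

Two reaction energies within 1.0 kcal/mol of each other are too close to call; otherwise the more negative one is named as the lower; the structures of reactants and products were optimised once, at B3LYP-D3(BJ)/def2-SVP, and their harmonic frequencies come from that level too; what is compared throughout is the reaction energy at B3LYP-D3(BJ)/def2-SVP in the gas phase; one definition serves both members: right-hand side less left-hand side, taken between the separate, relaxed molecules of the two sides; the conditions behind a free energy are an ideal gas at 1 atm for each molecule, and 298.15 K; both reactions split one molecule into two; the entropy gained with the new free motion enters only the free energy, with a minus sign. For the reaction energy in electronic energy the calculation returns 25.3 kcal/mol for the isopropyl member and 20.9 kcal/mol for the difluoromethyl member, so that the difluoromethyl member lies 4.4 kcal/mol lower. The isopropyl member's reaction energy in free energy amounts to 10.2 kcal/mol, the difluoromethyl member's to 5.4 kcal/mol; the difference comes to 4.8 kcal/mol, and the lower value belongs to the difluoromethyl member. The difference, the difluoromethyl member's reaction energy less the isopropyl member's, is itself a reaction energy: that of a formal exchange, the difluoromethyl member's reaction run forwards and the isopropyl member's run backwards. The shifts from electronic energy to free energy are -15.1 kcal/mol (the isopropyl member) and -15.5 kcal/mol (the difluoromethyl member); the difference was -4.4 kcal/mol and becomes -4.8 kcal/mol: a change of 0.4 kcal/mol. For 387 counted pairs from 281 reactions of the class, a pair's difference changes by a median of 0.3 kcal/mol, against 15.7 kcal/mol for a reaction energy alone, both as sizes; in eight pairs out of ten the change is 0.6 kcal/mol or less; of 227 pairs with a lower member in electronic energy, that member is still the lower in free energy in 219, the other one in none, and the call is too close in 8; this pair was itself counted for the class. Looking ahead to the next pair of this class, the difference in free energy can be put equal to the one in electronic energy, a rule that is off by 0.6 kcal/mol or less eight times out of ten; of the 227 ranked pairs the ranking survives in 219; one reaction energy alone shifts by 15.7 kcal/mol in the median, at least double the 0.3 kcal/mol of a difference; agreement between the two settings is counted; the accuracy of the harmonic treatment is a separate matter. This pair's own difference changes by 0.4 kcal/mol between the two settings, within the rule's 0.6 kcal/mol; the difluoromethyl member stays the lower member, in electronic energy and in free energy.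

How often such an estimate holds was counted on some computed cases of the class; for further cases it may hold less often.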